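`O=[C:8]1[CH2:6][C@:5](c2ccncc2)(C(F)(F)F)[O:4]1`

Look at C5 in this drawing and you find a pyridyl ring and a trifluoromethyl group on one carbon, with the methylene carbon C6 right beside it: `O=[C:8]1[CH2:6][C@:5](c2ccncc2)(C(F)(F)F)[O:4]1>>O=[C:8]=[CH2:6].FC(F)(F)[C:5](c1ccncc1)=[O:4]`. The step drawn here, read from left to right, is a [2+2] cycloreversion of a beta-lactone to a ketene and a carbonyl compound.

What is the molecule on the left? You have a four-membered lactone ring, made up of C8, C6, C5 and O4. C8 is the carbonyl carbon of the lactone: it bears the unlabelled carbonyl oxygen and is bonded to both O4 and C6. C6 is a methylene carbon with two hydrogens, and it links C8 to C5. And C5? It holds O4, C6, the trifluoromethyl group and the pyridyl ring, four different groups, and the drawing marks it as a stereocentre. The pyridyl ring is attached through the ring carbon across from its nitrogen. No atom in the drawing carries a formal charge.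

Which bonds change? Two ring bonds break, C6-C5 and O4-C8, and you can check that these two share no atom. Each of the remaining two ring bonds gains a bond order. What do you have on the right, then? Two separate molecules. C6-C8 rises to a double bond: this is the ketene, with C8 bearing its carbonyl oxygen and C6 as the methylene end, both hydrogens in place. C5-O4 rises to a double bond: this is the ketone, where C5 bears O4, the trifluoromethyl group and the pyridyl ring, and the drawing marks no stereocentre.

Counted from the reactant at its lowest located minimum; in this class one molecule passes through the saddle point; all at B3LYP-D3(BJ)/def2-SVP in the gas phase, the geometries and harmonic frequencies too. Vibrations keep half a quantum each even at absolute zero: the zero-point energy; its change on the way to the saddle point goes into the barrier. 53.5 kcal/mol in electronic energy, 50.7 kcal/mol with zero-point energy: a correction of -2.8 kcal/mol. 166 reactions of the class are counted: their median correction is -3.0 kcal/mol, and four of five run from -3.5 kcal/mol to -2.6 kcal/mol. Among these reactions a correction of -3.0 kcal/mol brought the electronic barrier to the one with zero-point energy, within a margin of 0.5 kcal/mol, in at least four cases in five. For this reaction the median correction gives 50.5 kcal/mol, the computed barrier 50.7 kcal/mol: a gap of 0.2 kcal/mol, inside the margin.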